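`O=[CH:2]O.C=[C:1](C)[O:6]C`

The ring of atoms in which the bonds change has four members at the saddle point, C1, C2, H2 and O6, in this reaction: `O=[CH:2]O.C=[C:1](C)[O:6]C>>C[OH:6].C=[C:1](C)[C:2](=O)O`. A carbon-carbon bond forms, a hydrogen-oxygen bond forms, a carbon-hydrogen bond breaks and a carbon-oxygen bond breaks: this step and the other members of its class, steps that start from two molecules, taken from a public data set and computed anew, share this pattern of bonds. Membership goes by the changing bonds and by which of them share an atom, not by what else the molecules bear; the largest member has 10 non-hydrogen atoms. One of the two molecules is formic acid, `O=[CH:2]O`. Its carbon, C2, bears a doubly bonded oxygen, a hydroxyl group and the hydrogen H2. The other is an enol ether, `C=[C:1](C)[O:6]C`. Its carbon C1 has a double bond to a methylene end, and it also bears a methyl group and the ether oxygen O6, which carries a methyl group of its own. Each molecule loses one bond: C2-H2 breaks in the acid and C1-O6 breaks in the ether. The two new bonds link the molecules' fragments the other way round: O6-H2 forms, and C1-C2 forms, all in the same step. Two molecules go in and two come out. One product is methanol, `C[OH:6]`, in which O6 now bears the former H2 beside its methyl group. The other is methacrylic acid, `C=[C:1](C)[C:2](=O)O`, in which C1 now bears C2 in place of O6, and C2 now bears C1 in place of H2, as the carbon of a carboxylic acid group on an alkene carbon. The two barriers are taken from the separated molecules; one level serves throughout, B3LYP-D3(BJ)/def2-SVP, for geometries and harmonic frequencies too; free energies are for ideal gases at 1 atm each, 298.15 K; in this class two molecules meet at the saddle point. Three terms lead from the electronic barrier to the free energy of activation: zero-point energy, thermal enthalpy, and minus the temperature times the entropy, each as a change. A correction of +9.3 kcal/mol leads from this step's barrier of 86.0 kcal/mol in electronic energy to 95.3 kcal/mol in free energy. At the saddle point the two partners travel and tumble as one body; the free motion that is lost shows in the entropy term, +11.2 kcal/mol by itself. 71 steps counted for the class: a median correction of +8.2 kcal/mol, four in five between +6.4 kcal/mol and +9.4 kcal/mol; this step's correction lies inside that range. With only the electronic barrier of a further step in hand: add 8.2 kcal/mol, keep 1.8 kcal/mol as margin; at least four of five counted steps lay inside. Here: 86.0 kcal/mol plus 8.2 kcal/mol makes 94.2 kcal/mol, against 95.3 kcal/mol computed: 1.1 kcal/mol apart, inside the margin.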